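In `[BH3-:3][NH3+:8].CCOC(C)(C)[CH:7]=[O:6]>>[BH2:3][NH2:8].CCOC(C)(C)[CH2:7][OH:6]`, B3 carries H3 and is joined to N8, which carries H8, while the carbonyl carbon C7 stands next to a quaternary carbon bearing two methyl groups and an ethoxy group. The step drawn here, read from left to right, is a transfer of two hydrogens from an amine borane to a carbonyl group. H3 moves from B3 to C7, and H8 moves from N8 to O6. Thus the bonds H3-C7 and H8-O6 form, the bonds B3-H3 and H8-N8 break, and C7-O6 drops to a single bond.

From the structures one would expect the hydrogen on boron to carry hydridic character and the hydrogen on nitrogen protic character. The forecaster reasoned that C7 would take H3 and O6 would take H8, so that the two transfers would reinforce each other. The forecaster argued that the rearrangement of two bonds at once and the partial loss of the carbonyl pi bond would cost energy. It reasoned that the quaternary neighbour would make C7 less electrophilic and would push the barrier above that of a small aldehyde. The forecaster expected the reaction to release energy, though it thought the boron-nitrogen product would be less stable than the amine borane.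

For the height of the saddle point, the level is ωB97M-V/def2-TZVP//B3LYP-D3(BJ)/def2-SVP in the gas phase and the energies are given in electronic energy, unless something else is named; a barrier is counted from the separated molecules. The calculation assigns the saddle point a barrier in electronic energy above the separated molecules at ωB97M-V/def2-TZVP//B3LYP-D3(BJ)/def2-SVP in the gas phase that comes to 3.4 kcal/mol. The blind forecast of 22.0 kcal/mol for the barrier in electronic energy above the separated molecules at ωB97M-V/def2-TZVP//B3LYP-D3(BJ)/def2-SVP in the gas phase was 18.6 kcal/mol too high.

Zero-point energy is the vibrational energy that a molecule keeps even in its lowest state. With that term included, the saddle point shows a barrier in electronic energy with zero-point energy above the separated molecules at ωB97M-V/def2-TZVP//B3LYP-D3(BJ)/def2-SVP in the gas phase that comes to 3.3 kcal/mol. Passing to enthalpy, the path has a barrier in enthalpy above the separated molecules at ωB97M-V/def2-TZVP//B3LYP-D3(BJ)/def2-SVP in the gas phase that comes to 2.2 kcal/mol. Free energy then enters with a barrier in free energy (harmonic, 1 atm) above the separated molecules at ωB97M-V/def2-TZVP//B3LYP-D3(BJ)/def2-SVP in the gas phase that comes to 14.5 kcal/mol. The treatment of the low modes yields a barrier in free energy (low modes after Grimme, 1 atm) above the separated molecules at ωB97M-V/def2-TZVP//B3LYP-D3(BJ)/def2-SVP in the gas phase that comes to 15.2 kcal/mol. Moving the standard state brings a barrier in free energy (harmonic, 1 M) above the separated molecules at ωB97M-V/def2-TZVP//B3LYP-D3(BJ)/def2-SVP in the gas phase that comes to 12.6 kcal/mol. The same move for the treated low modes yields a barrier in free energy (low modes after Grimme, 1 M) above the separated molecules at ωB97M-V/def2-TZVP//B3LYP-D3(BJ)/def2-SVP in the gas phase that comes to 13.3 kcal/mol.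

So far every count began at the separated molecules. A second zero gives the saddle point a barrier in electronic energy above the complex of the two partners at ωB97M-V/def2-TZVP//B3LYP-D3(BJ)/def2-SVP in the gas phase that comes to 11.7 kcal/mol. In free energy the same count yields a barrier in free energy (harmonic, 1 M) above the complex of the two partners at ωB97M-V/def2-TZVP//B3LYP-D3(BJ)/def2-SVP in the gas phase that comes to 13.1 kcal/mol.

The path closes with a reaction energy in electronic energy between the minima at the two ends of the path at ωB97M-V/def2-TZVP//B3LYP-D3(BJ)/def2-SVP in the gas phase that comes to -18.9 kcal/mol. Beside it stands a reaction energy in electronic energy between the minima at the two ends of the path at B3LYP-D3(BJ)/def2-SVP in the gas phase that comes to -17.5 kcal/mol. The two sides also have a reaction energy in electronic energy between the separate, relaxed molecules of the two sides at ωB97M-V/def2-TZVP//B3LYP-D3(BJ)/def2-SVP in the gas phase that comes to -25.9 kcal/mol. As for the balance of the whole step, the blind forecast of -12.0 kcal/mol for the reaction energy in electronic energy between the separate, relaxed molecules of the two sides at ωB97M-V/def2-TZVP//B3LYP-D3(BJ)/def2-SVP in the gas phase was 13.9 kcal/mol too high.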